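`O=[S@@:7](c1ccccc1Cl)[O:6][CH2:4][CH:2]=[CH2:9]`

C9-S7 has to be made and C4-O6 has to be broken in `O=[S@@:7](c1ccccc1Cl)[O:6][CH2:4][CH:2]=[CH2:9]>>O=[S@:7](c1ccccc1Cl)([CH2:9][CH:2]=[CH2:4])=[O:6]`. As drawn, from left to right, this step is a [2,3] rearrangement of an allyl sulfinate to an allyl sulfone. On the left stands the sulfinate, in which S7 has three neighbours: a doubly bonded oxygen, an ortho-chlorophenyl ring and O6, and it is drawn as a stereocentre. The chlorine sits on the ring carbon next to the one bonded to S7. O6 is singly bonded to S7 and carries the allyl chain. In that chain C4 is a methylene group bonded to O6 and to C2, C2 bears one hydrogen, and C9 is a terminal methylene group doubly bonded to C2. On the right stands the sulfone, in which S7 has four neighbours: two doubly bonded oxygens, one of them O6, the aryl ring, and C9. C9-S7 is the new bond, and C9 is a methylene group between S7 and C2 on this side. C4-O6 is lost, and O6-S7 rises to a double bond. C9-C2 drops to a single bond and C2-C4 rises to a double bond, with C4 as the terminal methylene group of the product. At the transition state the reacting atoms S7, O6, C4, C2 and C9 form a ring of five atoms. One set of geometries, optimised at B3LYP-D3(BJ)/def2-SVP, serves both levels; the comparison is of electronic energies in the gas phase; a reaction energy is the difference between the reactant and the product, each at its lowest located minimum. At B3LYP-D3(BJ)/def2-SVP this step's reaction energy is 2.7 kcal/mol; at B3LYP-D3(BJ)/def2-TZVP it is -10.8 kcal/mol, a shift of -13.5 kcal/mol; the reaction energy's sign turns between the two levels. Among the 97 steps counted for this class, the shift has a median of -14.5 kcal/mol, eight of ten from -15.4 kcal/mol to -13.2 kcal/mol; this step, one of those counted, lies inside that span. For a further step in this class, its reaction energy at B3LYP-D3(BJ)/def2-SVP less 14.5 kcal/mol stands for the one at B3LYP-D3(BJ)/def2-TZVP, usually to within 1.3 kcal/mol (how far that span reaches from its median); such a margin covers the move from one level to the other and says nothing of the error left at the second. For this step the rule yields 2.7 kcal/mol less 14.5 kcal/mol, that is -11.8 kcal/mol; the calculation at B3LYP-D3(BJ)/def2-TZVP has -10.8 kcal/mol, a gap of 1.0 kcal/mol, inside the margin.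

How often such an estimate holds was counted on some computed cases of the class; for further cases it may hold less often.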